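The drawing, `Fc1cccc([N:8]=[N+:5]=[N-:2])c1.C/[CH:1]=[CH:4]/C=O>>C[C@H:1]1[N:2]=[N:5][N:8](c2cccc(F)c2)[C@@H:4]1C=O`, carries a methyl group on C1, a formyl group on C4 and, on N8, a benzene ring with a fluorine atom meta to that nitrogen. The step drawn here, read from left to right, is a 1,3-dipolar cycloaddition of an azide to an alkene. The azide `[N-:2]=[N+:5]=[N:8]c1cccc(F)c1` is a chain of three nitrogen atoms: N8 bears the aryl ring, N5 in the middle carries a formal positive charge, and the terminal N2 carries a formal negative charge. The alkene `C/[CH:1]=[CH:4]/C=O` is an aldehyde whose carbon-carbon double bond, C4-C1, stands directly next to the carbonyl carbon, and the methyl and formyl groups lie trans across that bond as drawn. Two bonds form: N8-C4 joins the aryl-bearing nitrogen to the carbon with the formyl group, and N2-C1 joins the terminal nitrogen to the carbon with the methyl group. In the same step, C4-C1 drops to a single bond, and N8-N5 drops to a single bond. At the saddle point the reacting atoms form a ring of five atoms, and the carbonyl group on C4 is s-trans: its oxygen lies on the side of its bond to C4 away from the double bond C4-C1. The product `C[C@H:1]1[N:2]=[N:5][N:8](c2cccc(F)c2)[C@@H:4]1C=O` carries no formal charge, and C1 and C4 are stereocentres in it, each bearing one hydrogen atom. A barrier is counted from the separated molecules; one level serves throughout, B3LYP-D3(BJ)/def2-SVP, and the energies are electronic; a solvent model enters by single points alone, on the geometries optimised in the gas phase. This step's barrier stands at 15.3 kcal/mol in a conductor-like polarizable continuum model of acetonitrile and at 14.0 kcal/mol in the SMD (solvation model based on density) continuum model of acetonitrile, and the shift is -1.3 kcal/mol. Among the steps counted for the class, 647 in all, the shift of the barrier has -1.4 kcal/mol as its median and -1.7 kcal/mol to -1.0 kcal/mol as the span of eight in ten; this step is one of the counted; it lies within that span. When a further step of the class is taken up, the class's rule gives that step's barrier in the SMD model of acetonitrile as the one in the conductor-like model of acetonitrile less 1.4 kcal/mol, in most cases within 0.4 kcal/mol, the span's greatest distance from the median; the margin is on the shift alone, not on how true either model is. Taking this step as the case, 15.3 kcal/mol less 1.4 kcal/mol is 13.9 kcal/mol, while the SMD model of acetonitrile gives 14.0 kcal/mol; the gap, 0.1 kcal/mol, lies inside the margin; the barrier in the conductor-like model of acetonitrile, left as it is, lies 1.3 kcal/mol from the value computed in the SMD model of acetonitrile.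

How often such an estimate holds was counted on some computed cases of the class; for further cases it may hold less often.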